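`C[N+:8](C)([C@@H:5](CCc1ccco1)[CH3:2])[O-:1]`

The formally positive nitrogen N8 carries two methyl groups, the formally negative oxygen O1 and the carbon C5; next to C5 stands the methyl carbon C2, and H2 is one of its three hydrogens: `C[N+:8](C)([C@@H:5](CCc1ccco1)[CH3:2])[O-:1]>>c1coc(CC[CH:5]=[CH2:2])c1.C[N:8](C)[OH:1]`. As drawn, from left to right, this step is a Cope elimination. The reactant `[CH3:2][C@H:5](CCc1ccco1)[N+:8](C)(C)[O-:1]` is an amine oxide. Besides N8 and C2, C5 bears one hydrogen and a chain of two methylene groups that ends at a furan ring. That ring has five members, four carbons and one oxygen, and the chain is attached to a ring carbon adjacent to the ring oxygen. The product side holds two separate molecules. One is the alkene `[CH2:2]=[CH:5]CCc1ccco1`, in which C2 is the methylene end of the double bond and C5 is its inner carbon. The other is dimethylhydroxylamine, `C[N:8](C)[OH:1]`, with a neutral N8 bonded to two methyl groups and O1, and with the former H2 on O1. H2 passes from C2 to O1: the H2-C2 bond breaks and the new H2-O1 bond forms. The C5-N8 bond breaks as well. C2-C5 rises to a double bond. C5 is drawn as a stereocentre in the reactant and as an alkene carbon in the product. One set of geometries, optimised at B3LYP-D3(BJ)/def2-SVP, serves both levels; the energies are electronic, in the gas phase; each reaction energy is taken between the separate, relaxed molecules of the two sides. The reaction energy of this step is 8.2 kcal/mol at B3LYP-D3(BJ)/def2-SVP, 3.8 kcal/mol at B3LYP-D3(BJ)/def2-TZVP: a shift of -4.4 kcal/mol. Within the class, over 81 counted steps, the median shift is -3.1 kcal/mol, with eight of ten between -4.4 kcal/mol and -2.0 kcal/mol; this step, one of those counted, lies at the lower end of that span. For a further step of this class, the estimate of the reaction energy at B3LYP-D3(BJ)/def2-TZVP is the value at B3LYP-D3(BJ)/def2-SVP less 3.1 kcal/mol, usually to within 1.3 kcal/mol (how far that span reaches from its median); the margin tells how well the one level can stand in for the other in this class, not how accurate either is. This step by the rule: 8.2 kcal/mol less 3.1 kcal/mol comes to 5.1 kcal/mol, where B3LYP-D3(BJ)/def2-TZVP gives 3.8 kcal/mol, a gap of 1.3 kcal/mol, inside the margin; if the 3.1 kcal/mol is left out, the gap comes to 4.4 kcal/mol.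

How often such an estimate holds was counted on some computed cases of the class; for further cases it may hold less often.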